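In `N(C(c1ccc(-[c:11]2[n:2][n:9][c:7]([n:10][n:1]2)C)cc1)=O)[C@H]1C[C@@H](CON)C1.[C@@H]12C[C@@H](CC1)[CH:8]=[CH:4]2>>O(C[C@H]1C[C@H](C1)NC(=O)c1ccc(cc1)[C@:11]12[C@@H:4]3[C@H]4CC[C@H](C4)[C@@H:8]3[C@@:7](C)([N:10]=[N:1]2)[N:9]=[N:2]1)N`, the bonds that have to be made are C11-C4 and C7-C8. In kind, the step is a cycloaddition of an alkene to a tetrazine, as far as the bicycle that still holds nitrogen. Nothing has to break outright in this drawing: the other differences between the two sides are differences of bond multiplicity. In the product C4-C8 is a single bond, and so are C7-N9, C7-N10, N2-C11 and C11-N1, whereas N9-N2 and N1-N10 are double bonds.

Next come the groups on the reacting atoms. C4 and C8 are the alkene carbons of the norbornene, each bearing one hydrogen and each joined to a bridgehead carbon. The six-membered ring of the substrate holds C7, N9, N2, C11, N1 and N10. Its carbons stand opposite each other and carry unlike groups: a methyl group on C7 and a benzene ring on C11. That benzene ring bears, opposite C11, an amide carbonyl, and the amide nitrogen is bonded to a cyclobutane ring with an aminooxymethyl group.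

Three questions arise. With unlike groups on C7 and C11, how do C11-C4 and C7-C8 compare at the saddle point? How far have the other bonds changed there? Which partner gives up electrons? A neural network potential named OrbMol v2 supplied the energies and coordinates. The potential aims to copy ωB97M-V/def2-TZVPD. Energies and geometries both carry a correction from a small network taught on like steps at the potential's target DFT level.

Of the new bonds, C11-C4 in the transition structure, 2.20 Å, is longer than C7-C8, 2.15 Å. For comparison, the bicycle has C11-C4 measuring 1.56 Å at the path's product end and a C7-C8 distance of 1.55 Å at the path's end.

In what comes next, Wiberg bond orders and charges were taken from GFN2-xTB. The saddle point has a C11-C4 bond order of 0.27 at the saddle point and a C7-C8 bond order of 0.30. The alkene carbons show a C4-C8 bond order of 1.52. Around C11 the ring has an N2-C11 bond order of 1.26 and a C11-N1 bond order of 1.21. Around C7 it has a C7-N9 bond order of 1.25 and a C7-N10 bond order of 1.22. The nitrogen pairs have an N9-N2 bond order of 1.51 and an N1-N10 bond order of 1.56. These values describe a single picture, the saddle point, and a single picture gives no account of which new bond forms first.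

On the question of electrons, the calculation is direct. The norbornene has given up electron density at the transition state, and the substrate has taken up electron density at the saddle point.

How large is the barrier, and where does the step finish in energy? Here barriers are counted from the isolated molecules, in gas-phase electronic energy. The calculation returns a barrier that comes to 8.0 kcal/mol. For the whole step it has an energy change of -28.9 kcal/mol between the separate, relaxed molecules of the two sides. The path was traced from a single starting conformer.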